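What can be read off the drawing, before any calculation is consulted? The reaction as drawn is `C[C:1](C)([OH:7])[C@:6](C)(O)[CH:5]=O>>C[C:1](C)=[C:6](C)O.O=[CH:5][OH:7]`. C1 carries two methyl groups and the hydroxyl group with oxygen O7. Its neighbour C6 carries a methyl group, a second hydroxyl group and the aldehyde carbon C5, which bears its hydrogen and its doubly bonded oxygen. On the right stand two molecules, the enol `CC(C)=C(C)O` and formic acid `O=CO`.

What has to change is fixed by the labels. O7 starts on C1 and ends on C5, so C5-O7 is a new bond and C1-O7 breaks. C6-C5 breaks too, and C6-C1 rises to a double bond. O7 keeps its hydrogen, C5 keeps its hydrogen and its doubly bonded oxygen, and the second hydroxyl group stays on C6. In the reactant, O7 and C5 are the two ends of a chain that runs through C1 and C6. In the calculation, the reacting atoms form a ring of four atoms at the transition state.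

A careful reader wants several things established here. Where on the path does the transition state lie? How high does it stand? Do the bonds change together or one after the other?

What do the figures stand for? Energies are given in electronic energy at B3LYP-D3(BJ)/def2-SVP in the gas phase, unless something else is named, and a barrier is counted from the minimum at the reactant end of the path. The charges are IAO charges and the bond orders are of Wiberg's kind, in the IAO basis.

Three distances are to be watched, those of C5-O7, C6-C5 and C1-O7, each with its bond order. At 1% of the stretch of the path in which the bonds change the electronic energy at B3LYP-D3(BJ)/def2-SVP in the gas phase is 11.0 kcal/mol above the minimum at the reactant end of the path, with C5-O7 at 2.12 Å (bond order 0.12), C6-C5 at 1.54 Å (0.91), C1-O7 at 1.47 Å (0.90).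

The next thing to pin down is the place of the saddle point on this stretch. The transition state comes at 44% of the stretch of the path in which the bonds change. And what of the bonds themselves, as a second measure of that place? Judged by how far the bond changes have come, the transition state is central.

How high is that saddle point? The climb comes out as a barrier of 51.3 kcal/mol in electronic energy above the minimum at the reactant end of the path at B3LYP-D3(BJ)/def2-SVP in the gas phase. Beside it stands a barrier of 55.7 kcal/mol in electronic energy above the minimum at the reactant end of the path at ωB97M-V/def2-TZVP//B3LYP-D3(BJ)/def2-SVP in the gas phase.

How many stages does the change take? Along the path the bonds change in one stage. Then comes the sequence, with the carbon-carbon bond C6-C5 set beside each of the two carbon-oxygen bonds. Along the path C6-C5 lags behind C5-O7, and along the path C6-C5 lags behind C1-O7.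

What do C5-O7, C6-C5 and C1-O7 look like in the ring of four atoms at the saddle point? At 44% of the stretch of the path in which the bonds change the electronic energy at B3LYP-D3(BJ)/def2-SVP in the gas phase is 51.3 kcal/mol above the minimum at the reactant end of the path, with C5-O7 at 1.60 Å (bond order 0.64), C6-C5 at 1.71 Å (0.66), C1-O7 at 2.03 Å (0.31). The point at 44% of that stretch is not the path's end: its energy stands 60.7 kcal/mol above the minimum at the product end of the path. The calculation gives a reaction energy of -9.4 kcal/mol in electronic energy between the minima at the two ends of the path at B3LYP-D3(BJ)/def2-SVP in the gas phase.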